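A: Start from the groups in `c1(C)c2C(N[C@H](Nc2nc(C)c1)c1ccc(OC)c[c:2]1[O-:6])=O.[Br:1][CH2:4]C=C>>C1(=O)N[C@H](Nc2nc(cc(C)c12)C)c1ccc(OC)c[c:2]1[O:6][CH2:4]C=C.[Br-:1]`. O6 bears the negative charge and sits on C2 of a benzene ring. The ring carbon next to C2 carries a saturated carbon bonded to two nitrogens, and each of those nitrogens bears a hydrogen. C4 is a methylene group that bears Br1 and stands next to a vinyl group.

B: Which bonds have to change?

A: O6-C4 forms and C4-Br1 breaks. The change drawn is an SN2 attack on an alkyl halide by an aryloxide.

B: What would one expect for the barrier from these structures?

A: The forecaster reasoned that O6 would be a fairly poor nucleophile because its charge is spread into the ring. It reasoned that a stabilising contact from a nearby nitrogen-hydrogen group would weaken as O6 reaches toward C4 and raise the barrier. The forecaster expected the vinyl group and the good leaving group bromide to ease the barrier.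

B: And the geometry of the saddle point?

A: The forecaster pictured a fairly balanced transition state, with C4-Br1 stretched and O6-C4 long beside the product bond.

B: What does the optimised structure have?

A: The calculation finds lengths of 2.06 Å for O6-C4 and 2.57 Å for C4-Br1 at the transition state. On the forming bond, the forecast of 2.02 Å for O6-C4 was 0.04 Å too short. The guess of 2.37 Å for C4-Br1 lay 0.20 Å too short.

B: What are the lengths in the outer pictures?

A: The calculation yields C4-Br1 of length 1.98 Å in the path's first minimum and O6-C4 measuring 1.43 Å at the path's product end.

B: How far have the two bonds changed at the saddle point?

A: GFN2-xTB supplied both the charges and the Wiberg bond orders. The optimised saddle point carries an O6-C4 bond order of 0.31 in the transition state beside a C4-Br1 bond order of 0.41.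

B: Which partner gives electrons?

A: The substrate has given up charge at the transition state, and the allyl bromide has taken up charge at the saddle point.

B: How high is the climb?

A: The scale is gas-phase electronic energy, from the complex of the two partners, save where noted. A neural network potential named OrbMol v2 supplied the energies and coordinates. For this displacement the calculation arrives at a barrier that comes to 18.3 kcal/mol. The blind forecast of 13.0 kcal/mol for the barrier lay 5.3 kcal/mol too low. One initial conformer underlies the barrier. The potential mimics ωB97M-V/def2-TZVPD.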